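`O=[C:9]1[CH2:3][C:6](c2cccnc2)=[CH:7][CH2:2][O:1]1`

In the reacting ring a pyridine ring stands on C6 and a carbonyl oxygen on C9, and the step as drawn is `O=[C:9]1[CH2:3][C:6](c2cccnc2)=[CH:7][CH2:2][O:1]1>>O=[C:9]=[O:1].c1cncc([C:6](=[CH2:3])[CH:7]=[CH2:2])c1`. As drawn, from left to right, this step is a retro-hetero-Diels-Alder loss of carbon dioxide from a 3,6-dihydro-2-pyranone to a diene. The reactant is a six-membered cyclic ester, with O1 bonded to the carbonyl carbon C9 and to the methylene carbon C2. C9 also bonds to a second methylene carbon, C3, and C3 bonds to C6. The ring double bond lies between C6 and C7, and C7 bears one hydrogen and bonds to C2. The pyridine ring is attached through a carbon one atom removed from its nitrogen. Two bonds break: C3-C9 and C2-O1. C9 departs with O1 and the carbonyl oxygen as carbon dioxide, where O1-C9 rises to a double bond. The four carbons left behind make up the diene. In it C3-C6 rises to a double bond, C7-C2 rises to a double bond, and C6-C7 drops to a single bond, with C3 and C2 as its methylene ends. The barriers told here are electronic energies, all at B3LYP-D3(BJ)/def2-SVP; barriers are heights above the reactant at its lowest located minimum; the geometries are those optimised in the gas phase, and a solvent model enters by single-point energies on them. This step's barrier is 37.0 kcal/mol in the gas phase and 36.0 kcal/mol in a conductor-like polarizable continuum model of toluene; that makes a shift of -1.0 kcal/mol. In the class as counted, 493 steps, the shift of the barrier has -1.2 kcal/mol as its median and -2.2 kcal/mol to -0.4 kcal/mol as the span of eight in ten; this step belongs to those counted and lies within that span. If a further step of this class is in question, the class's rule gives that step's barrier in the conductor-like model of toluene as the one in the gas phase less 1.2 kcal/mol; the margin on that is 1.0 kcal/mol, the span's greatest distance from the median; no error of a continuum model is in that margin, only the spread of the shift; at 1.0 kcal/mol the margin is over half of the median's 1.2 kcal/mol: the rule says which way the barrier shifts rather than how far. On the present step 37.0 kcal/mol less 1.2 kcal/mol comes out at 35.8 kcal/mol; the calculation in the conductor-like model of toluene gives 36.0 kcal/mol, a distance of 0.2 kcal/mol, inside the margin; without the 1.2 kcal/mol of the rule the gap is 1.0 kcal/mol.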